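The groups at the reacting atoms can be read straight off the drawing: `C/[N:5]=[C:1](\C)[O:2][c:9]1ccc(-c2ccco2)cc1>>C[N:5]([C:1](C)=[O:2])[c:9]1ccc(-c2ccco2)cc1`. As drawn, from left to right, this step is a Chapman rearrangement.

On the left stands an aryl imidate, and I start with the carbon in the middle of that unit. C1 carries a methyl group, a double bond to N5 and a single bond to O2. N5 has two neighbours, C1 and a methyl group of its own, and it holds a lone pair. O2 links C1 to the six-membered aromatic ring through C9. C9 is a ring carbon with no hydrogen on it, and the two ring carbons next to it each bear a hydrogen, with no substituent there. The ring position opposite C9 carries a furan, a five-membered ring with one oxygen, joined through the furan carbon next to that oxygen. No bond of the furan changes in this step, and no bond of either methyl group changes.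

One molecule goes in and one comes out, with the same atoms, so the whole change is a reshuffling inside the molecule. C9-O2 breaks and C9-N5 forms, so the aryl group passes from the oxygen to the nitrogen. In the same step, O2-C1 rises to a double bond and C1-N5 drops to a single bond. The product is a tertiary amide, `C[C:1](=[O:2])[N:5](C)[c:9]1ccc(-c2ccco2)cc1`: C1 is now a carbonyl carbon with O2 as its carbonyl oxygen, and N5 now bears the aryl ring through the new bond to C9, along with its methyl group and C1.

Geometries from B3LYP-D3(BJ)/def2-SVP; on them electronic energies in the gas phase, barriers from the reactant at its lowest located minimum. At M06-2X/def2-TZVP this step's barrier is 43.2 kcal/mol, at ωB97M-V/def2-TZVP 40.3 kcal/mol: a move by -2.9 kcal/mol. The class's own record, 117 steps computed alike: a median move of -3.1 kcal/mol, eight of ten from -3.9 kcal/mol to -2.7 kcal/mol: this step lies inside that span. A next step of this class computed alike: its barrier at M06-2X/def2-TZVP plus the class's median, give or take 0.8 kcal/mol, is what to expect at ωB97M-V/def2-TZVP: it held in eight of ten or more of these steps. This step's own sum, 40.1 kcal/mol, misses its barrier at ωB97M-V/def2-TZVP by 0.2 kcal/mol: within the allowance; taken as it is, the barrier at M06-2X/def2-TZVP misses that at ωB97M-V/def2-TZVP by 2.9 kcal/mol; this step is itself among the 117 steps counted.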